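`C/[N:8]=[CH:7]/[CH:1]=[C:3](/c1cccc(C#N)c1)[CH3:5]>>C[NH:8]/[CH:7]=[CH:1]\[C:3](c1cccc(C#N)c1)=[CH2:5]`

`C/[N:8]=[CH:7]/[CH:1]=[C:3](/c1cccc([N+](=O)[O-])c1)[CH3:5]>>C[NH:8]/[CH:7]=[CH:1]\[C:3](c1cccc([N+](=O)[O-])c1)=[CH2:5]`

As drawn, from left to right, either reaction is a [1,5] sigmatropic shift of hydrogen from a methyl group, cis to the imine carbon and facing the lone pair of nitrogen, to the nitrogen of a 1-azadiene, giving a dienamine.

Same in both: the reacting chain, atom for atom. N8 carries a methyl group and is double-bonded to C7. C7 is bonded to C1, C1 is double-bonded to C3, and C3 carries the methyl carbon C5 along with a phenyl ring. H5 is one of the three hydrogens on C5.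

Bond changes, identical for the 3-cyanophenyl member and the 3-nitrophenyl member: the H5-N8 bond forms and the H5-C5 bond breaks. C5-C3 rises to a double bond, and so does C1-C7. C3-C1 drops to a single bond, and so does C7-N8.

The one difference is on the phenyl ring. The 3-cyanophenyl member has a cyano group there, and the 3-nitrophenyl member has a nitro group at the same ring position, meta to the ring carbon bonded to C3. Neither group stands on a reacting atom or next to one: three ring carbons lie between C3 and the changed group. No bond inside the cyano group or the nitro group changes.

Each member gives a dienamine that keeps its substituted ring on C3. In it, N8 carries the former H5, its methyl group and C7, C5 is a terminal methylene carbon, and C3-C1 links the C1-C7 and C5-C3 double bonds.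

Two barriers that lie 1.0 kcal/mol or less apart count as too close to call; a barrier means, for both members, the height above the reactant at its lowest located minimum; the energies at both levels rest on the geometries optimised at B3LYP-D3(BJ)/def2-SVP; the barriers are given in electronic energy, in the gas phase.

The 3-cyanophenyl member's barrier stands at 25.1 kcal/mol and the 3-nitrophenyl member's at 24.2 kcal/mol at B3LYP-D3(BJ)/def2-SVP; with 0.9 kcal/mol between the two, the barriers are too close to call.

The barriers at B3LYP-D3(BJ)/def2-TZVP are 27.7 kcal/mol for the 3-cyanophenyl member and 25.5 kcal/mol for the 3-nitrophenyl member: the 3-nitrophenyl member has the lower barrier, by 2.2 kcal/mol.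

With the change of level the 3-cyanophenyl member's barrier moves by +2.6 kcal/mol and the 3-nitrophenyl member's by +1.3 kcal/mol; the gap between the two, counted as the 3-nitrophenyl member's barrier less the 3-cyanophenyl member's, changes from -0.9 kcal/mol to -2.2 kcal/mol, by 1.3 kcal/mol.

Taking the counted pairs of the class together, 163 pairs of 135 reactions, a barrier's move has a median size of 1.7 kcal/mol, a gap's move one of 0.3 kcal/mol, and eight of ten gaps move by no more than 0.8 kcal/mol; taken over the 91 pairs whose gap is called at B3LYP-D3(BJ)/def2-SVP: the same order at B3LYP-D3(BJ)/def2-TZVP in 82, the other order in none, too close to call in 9; this pair is among those counted.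

When a further pair of the class is taken up, carry the gap over from B3LYP-D3(BJ)/def2-SVP to B3LYP-D3(BJ)/def2-TZVP unchanged and allow 0.8 kcal/mol, which covers eight cases of ten; the barriers themselves move at least twice as far: 1.7 kcal/mol in the median against 0.3 kcal/mol; these numbers are on the change of level alone, not on how true either level is.

Here the gap moves by 1.3 kcal/mol, which is beyond the allowance of 0.8 kcal/mol; too close to call at B3LYP-D3(BJ)/def2-SVP, the pair's order is called at B3LYP-D3(BJ)/def2-TZVP: the 3-nitrophenyl member has the lower barrier.

How often such an estimate holds was counted on some computed cases of the class; for further cases it may hold less often.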